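Two new bonds have to be made in `C[N-:8][N+:5]#[C:4]c1ccccc1.C[C:3]#[C:2]C=O>>C[n:8]1[n:5][c:4](-c2ccccc2)[c:2](C=O)[c:3]1C`: C4-C2 and N8-C3. The drawing shows no atom leaving; C2-C3, C4-N5 and N5-N8 remain bonds, and all three end up in a five-membered ring alongside the two new ones. The step drawn here, read from left to right, is a 1,3-dipolar cycloaddition of a nitrile imine to an alkyne. Partner A is `C[N-:8][N+:5]#[C:4]c1ccccc1`, which bears C4, N5 and N8, and partner B is `C[C:3]#[C:2]C=O`, which bears C2 and C3. Ahead of any number, the groups on the reacting atoms have to be read off. C4 carries the phenyl ring, N8 and C3 each carry a methyl group, and C2 carries the aldehyde group; N8 bears the formal negative charge and N5 the formal positive one.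

That leaves several matters open. Does anything stop between the two ends of the path? How close are the atoms that must bond at the saddle point, and how much bonding does that distance stand for? Which partner gives electrons? What does the climb cost, and where does the step end?

As for stopping points, the path runs in one stage. In the optimised saddle point the reacting atoms form a ring of five atoms, with lengths of 2.50 Å for C4-C2 and 2.20 Å for N8-C3 at the transition state. The finished ring has C4-C2 measuring 1.45 Å at the product end of the path and N8-C3 measuring 1.35 Å. A distance alone is no measure of bonding, and a sceptic wants a second gauge. By bond order is meant the Wiberg bond order in the IAO basis, by charge the IAO charge, at B3LYP-D3(BJ)/def2-SVP. The bond order of N8-C3 at the transition state, 0.27, is larger than that of C4-C2, 0.16. How far has each new bond come? C4-C2 has made 13% of its change in bond order at the transition state, and N8-C3 has made 20% of its change in bond order. On average the two forming bonds stand at 16% of their change in bond order, and the calculation has a synchronicity of 0.78 at the transition state. This is an early transition state. And the three bonds present in the partners? The saddle point holds a bond order of 1.41 for N5-N8 at the transition state, a bond order of 2.12 for C4-N5 and a bond order of 2.45 for C2-C3.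

Energies enter from here on. The setting, unless another is named: electronic energy, ωB97M-V/def2-TZVP//B3LYP-D3(BJ)/def2-SVP, the gas phase, with a barrier measured from the complex of the two partners. Which partner gives electrons? The frontier orbitals are one place to look: the gap from the HOMO of partner A to the LUMO of partner B at B3LYP-D3(BJ)/def2-SVP, 4.0 eV, is smaller than the gap from the HOMO of partner B to the LUMO of partner A at B3LYP-D3(BJ)/def2-SVP, 5.9 eV. The charges are a second place to look, with -0.28 e on N8 at the reactant end of the path and -0.20 e on N8 at the transition state. C2 has -0.12 e on C2 at the reactant end of the path and -0.15 e on C2 at the transition state.

How high is the climb? The calculation gives a 9.3 kcal/mol barrier at ωB97M-V/def2-TZVP//B3LYP-D3(BJ)/def2-SVP in the gas phase, in electronic energy, above the complex of the two partners. Does a continuum of acetonitrile alter that picture? The barrier, counted from the complex of the two partners, moves by 0.5 kcal/mol on the way from the gas phase into the SMD (solvation model based on density) continuum model of acetonitrile, at B3LYP-D3(BJ)/def2-SVP, in electronic energy: the two values count as about the same. Where, then, does the step end? The ring closes with a reaction energy of -109.7 kcal/mol at ωB97M-V/def2-TZVP//B3LYP-D3(BJ)/def2-SVP in the gas phase, in electronic energy, between the minima at the two ends of the path.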